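Start with what sits around the reacting atoms in `C/[N:4]=[C:2](\c1cc(F)cc(F)c1)[O:6][c:8]1ccccc1>>C[N:4]([C:2](c1cc(F)cc(F)c1)=[O:6])[c:8]1ccccc1`. On the left, N4 carries a methyl group and is double-bonded to C2. C2 also carries a difluorophenyl ring and O6, and O6 holds a phenyl ring through its carbon C8. On the right, N4 carries the methyl group, C2 and C8, and C2 is double-bonded to O6.

As drawn, from left to right, this step is a Chapman rearrangement.

What has to change? C8-N4 forms as a new bond, and C8-O6 breaks. O6-C2 rises to a double bond, and C2-N4 drops to a single bond.

What would a forecaster make of this, seeing only the structures? The forecaster reasoned that N4 must reach C8 from a poor angle. It reasoned that the plain phenyl ring would have to take negative charge at C8 with no nitro or cyano group to stabilize it. The difluorophenyl ring was thought to make N4 less nucleophilic, though it should also help with charge on O6. The forecaster judged the barrier from these points. The forecaster argued that the product should lie clearly below the reactant, with its strong carbon-oxygen double bond and a phenyl ring that could conjugate with the nitrogen lone pair.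

So how high is the barrier? Here is the convention for what you will hear: the level is ωB97M-V/def2-TZVP//B3LYP-D3(BJ)/def2-SVP in the gas phase and the energies are given in electronic energy, unless something else is named; a barrier is counted from the reactant at its lowest located minimum. The calculation gives a 41.2 kcal/mol barrier in electronic energy above the reactant at its lowest located minimum at ωB97M-V/def2-TZVP//B3LYP-D3(BJ)/def2-SVP in the gas phase. The blind forecast of 41.0 kcal/mol for the barrier in electronic energy above the reactant at its lowest located minimum at ωB97M-V/def2-TZVP//B3LYP-D3(BJ)/def2-SVP in the gas phase was 0.2 kcal/mol too low, which counts as a hit.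

Now step through the other kinds of energy. Zero-point energy is the vibrational energy a molecule keeps even in its lowest state. Include it and you reach a 39.7 kcal/mol barrier in electronic energy with zero-point energy above the reactant at its lowest located minimum at ωB97M-V/def2-TZVP//B3LYP-D3(BJ)/def2-SVP in the gas phase. Next comes a 39.6 kcal/mol barrier in enthalpy above the reactant at its lowest located minimum at ωB97M-V/def2-TZVP//B3LYP-D3(BJ)/def2-SVP in the gas phase.

What about free energy? First you meet a 40.2 kcal/mol barrier in free energy (harmonic, 1 atm) above the reactant at its lowest located minimum at ωB97M-V/def2-TZVP//B3LYP-D3(BJ)/def2-SVP in the gas phase. Treat the low modes differently and you have a 39.8 kcal/mol barrier in free energy (low modes after Grimme, 1 atm) above the reactant at its lowest located minimum at ωB97M-V/def2-TZVP//B3LYP-D3(BJ)/def2-SVP in the gas phase. With the other standard state you get a 40.2 kcal/mol barrier in free energy (harmonic, 1 M) above the reactant at its lowest located minimum at ωB97M-V/def2-TZVP//B3LYP-D3(BJ)/def2-SVP in the gas phase and a 39.8 kcal/mol barrier in free energy (low modes after Grimme, 1 M) above the reactant at its lowest located minimum at ωB97M-V/def2-TZVP//B3LYP-D3(BJ)/def2-SVP in the gas phase.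

And the starting point of the count? The second choice brings you to a 41.2 kcal/mol barrier in electronic energy above the minimum at the reactant end of the path at ωB97M-V/def2-TZVP//B3LYP-D3(BJ)/def2-SVP in the gas phase.

Where does the step lead? The path closes with a reaction energy in electronic energy between the minima at the two ends of the path at ωB97M-V/def2-TZVP//B3LYP-D3(BJ)/def2-SVP in the gas phase that comes to -16.8 kcal/mol. Beside it stands a reaction energy in electronic energy between the minima at the two ends of the path at B3LYP-D3(BJ)/def2-SVP in the gas phase that comes to -17.7 kcal/mol. The third figure is a reaction energy in electronic energy between the separate, relaxed molecules of the two sides at ωB97M-V/def2-TZVP//B3LYP-D3(BJ)/def2-SVP in the gas phase that comes to -20.5 kcal/mol. The blind forecast of -18.0 kcal/mol for the reaction energy in electronic energy between the separate, relaxed molecules of the two sides at ωB97M-V/def2-TZVP//B3LYP-D3(BJ)/def2-SVP in the gas phase was 2.5 kcal/mol too high.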